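How high is the barrier when two protons change places through the pyridone, and where do those protons sit at the transition state?

Let us begin with what the forecaster could see, and what not. It had the drawn reaction, `c1[c:1](=[O:10])[nH:7]ccc1.CC(C)(C)O[C@:4](Oc1ccccc1)([N@@H+:11](CCNCc1ccccn1)Cc1ccccn1)[O-:9]>>CC(O[C@:4]([OH:9])(Oc1ccccc1)[N:11](CCNCc1ncccc1)Cc1ncccc1)(C)C.[c:1]1([OH:10])cccc[n:7]1`, and it was told which bonds change, along with the level and the medium; it saw no number from the calculation.

What happens here is a proton relay by way of 2-pyridone which converts a zwitterionic tetrahedral adduct into the neutral one.

Read the drawing with me. In the pyridone, N7 carries H7, and O10-C1 is drawn as a double bond. In the substrate, C4 bears a tert-butoxy group, a phenoxy group, O9 and N11. O9 has a formal negative charge, and N11 has a formal positive charge and carries H11. Two bonds form, O9-H7 and H11-O10, and two break, N11-H11 and N7-H7. In the products, O9 carries the former H7 and O10 carries the former H11. N7 carries no hydrogen, O10-C1 is drawn as a single bond, and neither O9 nor N11 has a formal charge.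

What can one reason from that alone? The forecaster reasoned that the reactant would be a very poor resting state in the gas phase, with charges separated on neighbouring atoms around C4. It judged that O9 should be extremely basic and H11 strongly acidic. The forecaster thought that the heavy atoms would need only slight reorganisation. It expected the barrier to come mostly from shifting the protons and from squeezing the heavy atoms on either side of them closer.

For the transition state, the forecaster expected the transfer of H7 to O9 to be the further advanced of the two transfers, since the charge drive should be greatest there. H7 should sit near the middle between N7 and O9, with N7-H7 considerably stretched and O9-H7 slightly longer than N7-H7.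

Now to the calculation.

A neural network potential named OrbMol v2 gave structures and energies.

The scale is gas-phase electronic energy, from the minimum at the start of the path; at the reactant end the molecules form a single complex.

For the step as a whole, the computation finds a 0.0 kcal/mol reaction energy between the path's two minima, with the products still together as one complex. The reactants meet a barrier of 5.4 kcal/mol. The blind guess of 2.5 kcal/mol for the barrier turned out 2.9 kcal/mol too low. The barrier is counted from one arrangement and conformer of the partners, and a lower one is not ruled out.

Next, the structures. Bond orders are Wiberg values, by GFN2-xTB.

Take H11 to begin with. The optimised structures have N11-H11 measuring 1.04 Å at the path's reactant end and N11-H11 measuring 1.08 Å at the saddle point. On the pyridone side of that proton there are H11-O10 measuring 1.54 Å in the transition structure and H11-O10 measuring 1.00 Å in the path's last minimum. These two bonds carry an N11-H11 bond order of 0.73 at the transition state and an H11-O10 bond order of 0.16. Two carbon-oxygen bonds belong in the picture as well, with a C4-O9 bond order of 1.14 and an O10-C1 bond order of 1.41.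

That leaves H7. Its two bonds carry an N7-H7 bond order of 0.37 and an O9-H7 bond order of 0.50. For the nitrogen side the calculation finds N7-H7 of length 1.05 Å at the path's reactant end and N7-H7 measuring 1.35 Å at the transition state. The forecast of 1.22 Å for N7-H7 came out 0.13 Å too short.

On the oxygen side the structures show O9-H7 of length 0.99 Å at the end of the path and O9-H7 measuring 1.16 Å at the saddle point. The guess of 1.29 Å for O9-H7 proved 0.13 Å too long. The potential was built to copy ωB97M-V with def2-TZVPD. The energy of the saddle point was lowered by three tenths of a kcal/mol, a shift fitted to DFT on steps of this kind. The electronic energies hold no zero-point energy, while a hydrogen moves in this step.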